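The bond I have to make in `CC(C)O[C:5]([N-:6][N+:4]#[C:8]C)=[O:3]>>CC(C)O[c:5]1[n:6][n:4][c:8](C)[o:3]1` is C8-O3. The list of bonds to break is empty; every other link stays in place, whatever its order. As drawn, from left to right, this step is a ring closure of an N-acyl nitrile imine to a 1,3,4-oxadiazole. The ring closes through the carbonyl oxygen of the alkoxycarbonyl group on nitrogen, not through that group's alkoxy oxygen.

Now I read the atoms one by one. C8 carries the methyl group and is drawn triple to N4. N4 bears the plus charge. N6 bears the minus charge and joins N4 to C5. C5 holds O3 and the isopropoxy group. That gives me a chain: C8, N4, N6, C5, O3. Its two ends meet, so a ring closes. The product ring has five atoms.

The drawing also tells me what the neighbours must do. C5-O3 drops to a single bond. N6-C5 rises to a double bond. C8-N4 starts triple and ends as a bond of the ring. The methyl group stays on C8, and the isopropoxy group stays on C5.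

That leaves me with open questions. How close are C8 and O3 at the transition state? How far has the new bond come there? What have its neighbours done by that point? Does charge shift on the two atoms that meet? How high is the climb, and where does the step end?

I take the transition state next, and I fix the terms for it. Bond orders are Wiberg bond orders in the IAO basis and charges are IAO charges.

The optimised structure has a C8-O3 distance of 2.18 Å at the transition state, against a C8-O3 distance of 1.38 Å at the product end of the path. The new bond stands at C8-O3 with a bond order of 0.25 at the transition state. C8-O3 has covered 21% of the way to its product bond order. Around it I find N6-C5 with a bond order of 1.23, C8-N4 with a bond order of 2.21 and C5-O3 with a bond order of 1.51. The transition state is early, and the path runs in one stage.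

Now the charge on the two atoms that meet. On the carbon end I go from C8 with a charge of 0.09 e at the reactant end of the path to C8 with a charge of 0.20 e at the transition state. On the oxygen end I go from O3 with a charge of -0.53 e at the reactant end of the path to O3 with a charge of -0.51 e at the transition state.

That settles the geometry, and I move on to the energy. Energies are given in electronic energy at B3LYP-D3(BJ)/def2-SVP in the gas phase, unless something else is named, and a barrier is counted from the minimum at the reactant end of the path. The climb comes out as a 12.0 kcal/mol barrier in electronic energy above the minimum at the reactant end of the path at B3LYP-D3(BJ)/def2-SVP in the gas phase. The step closes with a reaction energy of -18.4 kcal/mol in electronic energy between the minima at the two ends of the path at B3LYP-D3(BJ)/def2-SVP in the gas phase. On the same geometries the more reliable ωB97M-V/def2-TZVP gives this step a reaction energy of -26.7 kcal/mol.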